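`OC[C@@H:9]1C[N:8]1[CH3:3]`

Two bonds have to break and one has to form: C3-H3 breaks at the methyl group on N8, C9-H9 breaks at the ring carbon that carries the hydroxymethyl group, and H3-H9 forms as the bond of the departing dihydrogen. The reactant `OC[C@@H:9]1C[N:8]1[CH3:3]` is a three-membered ring of N8, C9 and a methylene carbon. In the products, `OC[C:9]1=[N+:8]([CH2-:3])C1` and `[H][H]`, the small ring is kept, C9 is drawn with a double bond to a positively charged N8, and C3 is left as a methylene end with a formal negative charge. The two hydrogens leave from carbons that are both attached to N8. At the saddle point the reacting atoms H3, C3, N8, C9 and H9 form a ring of five atoms.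

What does it cost to expel dihydrogen from two carbon-hydrogen bonds in this way, and where does the product pair lie against the reactant? A further question belongs to any such number: how much does it move when the level is changed while the structures stay as they were optimised? For the conventions, the level is B3LYP-D3(BJ)/def2-SVP in the gas phase and the energies are given in electronic energy, unless something else is named; a barrier is counted from the minimum at the reactant end of the path. For this step the calculation gives a barrier in electronic energy above the minimum at the reactant end of the path at B3LYP-D3(BJ)/def2-SVP in the gas phase that comes to 84.4 kcal/mol. The accompanying result for the whole step is a reaction energy of 73.5 kcal/mol in electronic energy between the minima at the two ends of the path at B3LYP-D3(BJ)/def2-SVP in the gas phase.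

What do the same optimised structures give when the energy is evaluated anew in three further ways, taken in turn? The calculation then gives a barrier in electronic energy above the minimum at the reactant end of the path at B3LYP/def2-SVP//B3LYP-D3(BJ)/def2-SVP in the gas phase that comes to 85.5 kcal/mol; set against B3LYP-D3(BJ)/def2-SVP, B3LYP/def2-SVP//B3LYP-D3(BJ)/def2-SVP raises the barrier, counted from the minimum at the reactant end of the path, by 1.1 kcal/mol, both in electronic energy in the gas phase. The step as a whole has a reaction energy of 73.1 kcal/mol in electronic energy between the minima at the two ends of the path at B3LYP/def2-SVP//B3LYP-D3(BJ)/def2-SVP in the gas phase.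

Two evaluations remain. Here the calculation gives a barrier in electronic energy above the minimum at the reactant end of the path at M06-2X/def2-TZVP//B3LYP-D3(BJ)/def2-SVP in the gas phase that comes to 92.2 kcal/mol, beside a reaction energy of 77.6 kcal/mol in electronic energy between the minima at the two ends of the path at M06-2X/def2-TZVP//B3LYP-D3(BJ)/def2-SVP in the gas phase. As for the displacement, set against B3LYP-D3(BJ)/def2-SVP, M06-2X/def2-TZVP//B3LYP-D3(BJ)/def2-SVP raises the barrier, counted from the minimum at the reactant end of the path, by 7.8 kcal/mol, both in electronic energy in the gas phase. Finally the calculation gives a barrier in electronic energy above the minimum at the reactant end of the path at ωB97M-V/def2-TZVP//B3LYP-D3(BJ)/def2-SVP in the gas phase that comes to 92.3 kcal/mol, beside a reaction energy of 79.7 kcal/mol in electronic energy between the minima at the two ends of the path at ωB97M-V/def2-TZVP//B3LYP-D3(BJ)/def2-SVP in the gas phase. For this saddle point, set against B3LYP-D3(BJ)/def2-SVP, ωB97M-V/def2-TZVP//B3LYP-D3(BJ)/def2-SVP raises the barrier, counted from the minimum at the reactant end of the path, by 8.0 kcal/mol, both in electronic energy in the gas phase.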